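Which bonds have to be made and broken in `c1ccc([C:10]([CH:1]=[C:6]=[O:7])=[O:2])cc1.CS[C:5]#[CH:4]>>CS[c:5]1[c:6](=[O:7])[cH:1][c:10](-c2ccccc2)[o:2][cH:4]1`, and what should I allow for when I quote its barrier?

As drawn, from left to right, this step is a [4+2] cycloaddition of an alpha-oxoketene with an alkyne to a 4H-pyran-4-one. Two bonds have to be made: O2-C4 and C6-C5. Nothing between the labelled atoms has to break outright; the remaining changes are changes of bond order, and you can read them off the drawing.

Take the partners in turn. The alpha-oxoketene is an open chain running from O2 through C10 and C1 to C6, with O7 on the far end. C10 is the ketone carbon: it carries O2 by a double bond and also bears the phenyl ring. C1 carries one hydrogen and links C10 to the ketene carbon C6, which is doubly bonded to both C1 and O7. The alkyne has two carbons joined by a triple bond. C4 is the terminal carbon and carries one hydrogen, while C5 bears the methylthio group through its sulfur.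

As drawn, O2 pairs with the hydrogen-bearing C4, and C6 pairs with the sulfur-bearing C5. Within the old ketene partner, O2-C10 drops to a single bond, C1-C6 drops to a single bond, and C10-C1 rises to a double bond. In the old alkyne, the triple bond C4-C5 drops to a double bond.

The product has a new six-membered ring that holds O2 as its one oxygen. C10 bears the phenyl ring, C5 the methylthio group, C6 the oxygen O7 outside the ring, and C1 and C4 one hydrogen each.

Counted from the separated molecules: electronic energies, gas phase, geometries from B3LYP-D3(BJ)/def2-SVP throughout. -1.3 kcal/mol: by so much this step's barrier moves from M06-2X/def2-TZVP, 24.5 kcal/mol, to ωB97M-V/def2-TZVP, 23.2 kcal/mol. The class's own record, 127 steps computed alike: a median move of -1.0 kcal/mol, eight of ten from -1.6 kcal/mol to -0.3 kcal/mol: this step lies inside that span. For a next step of this class computed alike: add the class's median to the barrier at M06-2X/def2-TZVP and allow for 0.7 kcal/mol: in eight of ten or more of these steps the sum lay that near the barrier at ωB97M-V/def2-TZVP. For this step the sum is 23.5 kcal/mol and the barrier at ωB97M-V/def2-TZVP 23.2 kcal/mol: 0.3 kcal/mol apart, within the allowance; taken as it is, the barrier at M06-2X/def2-TZVP misses that at ωB97M-V/def2-TZVP by 1.3 kcal/mol; this step is one of the 127 steps counted.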